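`COC(=O)c1ccc([C@H:4]2[CH:2]=[CH:9][CH2:1][C:7](=O)[O:3]2)cc1`

A: Start with the left side as drawn. C4 carries a hydrogen and an aryl ring whose para position holds a methyl ester group, and C4 is also bonded to the ring oxygen O3. C7 is the ring's carbonyl carbon, joined to O3 and to the methylene C1. C9 and C2 are the ring's double bond, which links C1 to C4.

B: So the ring reads O3, C7, C1, C9, C2, C4. Show me the whole step.

A: Here it is: `COC(=O)c1ccc([C@H:4]2[CH:2]=[CH:9][CH2:1][C:7](=O)[O:3]2)cc1>>COC(=O)c1ccc(/[CH:4]=[CH:2]/[CH:9]=[CH2:1])cc1.O=[C:7]=[O:3]`

The step drawn here, read from left to right, is a retro-hetero-Diels-Alder loss of carbon dioxide from a 3,6-dihydro-2-pyranone to a diene.

B: Which bonds are involved?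

A: Two bonds break, C1-C7 and C4-O3. O3-C7 rises to a double bond, which leaves C7 and its two oxygens as carbon dioxide. C1-C9 and C2-C4 each rise to a double bond, and C9-C2 drops to a single bond. The four carbons C4, C2, C9 and C1 end up as a chain, with the aryl ring still on C4.

B: What would one expect from the structures alone, with no calculation at hand?

A: The forecaster reasoned that six electrons would move in a cycle. It expected a path in one stage with no intermediate.

B: Would the two breaking bonds go in step?

A: The forecaster argued against that. C4-O3 was expected to change ahead of C1-C7. The aryl ring should take up the electron deficiency or radical character developing at C4. The forecaster reasoned that lengthening C4-O3 would cost relatively little since its oxygen would become a carbonyl oxygen. C1-C7 would gain little until the diene conjugation was nearly established.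

B: And the position of the transition state, and its height?

A: The transition state should sit near the middle of the path. The forecaster judged that benzylic stabilisation would lower the barrier somewhat relative to an unsubstituted case, and it guessed a single figure for the height.

B: Then let us walk the path. What do we watch?

A: The two breaking bonds, through their lengths and bond orders. Charges are IAO charges and bond orders are Wiberg bond orders in the IAO basis. For the energies, energies are given in electronic energy at B3LYP-D3(BJ)/def2-SVP in the gas phase, unless something else is named, and a barrier is counted from the minimum at the reactant end of the path. Near the start of the stretch, the atoms of the ring stand like this: 2% into the stretch of the path in which the bonds change, the electronic energy at B3LYP-D3(BJ)/def2-SVP in the gas phase stands at 9.9 kcal/mol above the minimum at the reactant end of the path; C1-C7 is 1.52 Å long (bond order 0.95), C4-O3 is 1.57 Å long (0.83).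

B: Where along that stretch is the saddle point?

A: The transition state comes at 54% of the stretch of the path in which the bonds change. The two bonds there are the next thing to read: 54% into the stretch of the path in which the bonds change, the electronic energy at B3LYP-D3(BJ)/def2-SVP in the gas phase stands at 31.4 kcal/mol above the minimum at the reactant end of the path; C1-C7 is 1.72 Å long (bond order 0.67), C4-O3 is 2.22 Å long (0.26). The blind forecast that the transition state would be central holds: judged by how far the bond changes have come, the transition state is central.

B: How high is that saddle point?

A: The climb comes out as a 31.4 kcal/mol barrier in electronic energy above the minimum at the reactant end of the path at B3LYP-D3(BJ)/def2-SVP in the gas phase. Right beside it stands a 38.6 kcal/mol barrier in electronic energy above the minimum at the reactant end of the path at ωB97M-V/def2-TZVP//B3LYP-D3(BJ)/def2-SVP in the gas phase. As for the height, the blind forecast of 38.0 kcal/mol for the barrier in electronic energy above the minimum at the reactant end of the path at B3LYP-D3(BJ)/def2-SVP in the gas phase lies 6.6 kcal/mol over the calculated value.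

B: Do the two bonds change together or one after the other?

A: Take the carbon-oxygen bond: C4-O3 is half changed at 40% of the stretch of the path in which the bonds change. Now the carbon-carbon bond: C1-C7 is half changed at 65% of that stretch. At the transition state, C4-O3 is further along than C1-C7. On the sequence, the blind forecast that C4-O3 would change before C1-C7 along the path holds: along the path C4-O3 changes before C1-C7.

B: How many stages does the path have?

A: The forecast that the path would run in one stage holds: the path runs in one stage.

B: What is there to look at past the saddle point?

A: The same pair of bonds, with the carbon dioxide unit in view. 73% into the stretch of the path in which the bonds change, the electronic energy at B3LYP-D3(BJ)/def2-SVP in the gas phase stands at 26.0 kcal/mol above the minimum at the reactant end of the path; C1-C7 is 1.99 Å long (bond order 0.33), C4-O3 is 2.35 Å long (0.08). The point at 73% of that stretch is not the path's end: its energy stands 32.2 kcal/mol above the minimum at the product end of the path. The step has a -6.2 kcal/mol reaction energy in electronic energy between the minima at the two ends of the path at B3LYP-D3(BJ)/def2-SVP in the gas phase.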